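`[C:7](=[O:2])([N:6]1[CH2:1]OC[CH2:4]1)[c:3]1c(nc([s:5]1)-c1cccc(c1)F)O`

We begin with the rings on the board: a fluorophenyl ring hangs by a single bond from a thiazole, and the thiazole carries at C3 a carbonyl whose carbon, C7, joins the nitrogen of an oxazolidine. `[C:7](=[O:2])([N:6]1[CH2:1]OC[CH2:4]1)[c:3]1c(nc([s:5]1)-c1cccc(c1)F)O` On the thiazole, a hydroxyl sits on the carbon beside C3, and S5 sits on the other side of C3. The part that moves is the oxazolidine, turning as a whole about C7-N6. The step is a turn around the bond from carbon to nitrogen in a tertiary amide. N6 carries C1, which is bonded to the ring oxygen, and C4, which is bonded to the other methylene of the ring. A neural network potential named OrbMol v2 produced the energies and structures.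

The forecaster saw the kind of step, the drawing and a short note on the start, and no number. It reasoned that the ring oxygen on C1 pulled density from N6 and weakened its donation into the carbonyl, while the oxazolidine ring kept nitrogen fairly flat and partly offset that loss. It took the hydroxyl beside C3 to donate a hydrogen bond to O2, locking the carbonyl into the thiazole plane and favouring the charge-separated amide form, which raised the barrier a little. It also thought that the electron-rich thiazole competed with nitrogen for the carbonyl and that crowding near the sulfur side unsettled the start, and both trimmed the barrier. With only the methylene facing O2 differing between start and end, it judged the two minima nearly level. At the saddle point it pictured N6 going pyramidal, its lone pair leaving the carbonyl system and the C7-N6 axis stretching toward a single bond.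

Now we follow the oxazolidine over the top and keep our eyes on O2. C4 and C1 trade places: C4 is on the side of O2 in the form it leaves, C1 in the form it reaches. The torsion angle O2-C7-N6-C4 goes from about 0° through 60° at the transition state to about -175°. At the saddle point the dihedral angle O2-C7-N6-C1 comes to -59°; it is about -165° in the form it leaves and about 5° in the form it reaches. At the transition state both groups on N6 lean toward O2, one on each face of the carbonyl plane. Next we read the bonds. C7-N6 runs from 1.35 Å through 1.43 Å in the transition state to 1.35 Å. The guess of 1.45 Å for the axis at the saddle point was 0.02 Å too long. The total of the bond angles around N6 reads about 330° at the saddle, against 358° in the form it leaves and 360° in the form it reaches. In the form it leaves C7-O2 is 1.24 Å, at the saddle point 1.23 Å, in the form it reaches 1.24 Å. We then move to the acyl side, where C7 meets the thiazole at C3. C7-C3 goes from 1.46 Å in the form it leaves to 1.43 Å in the transition state and to 1.46 Å in the form it reaches. The twist about C7-C3 (zero when flat) is about 10° in the form it leaves, about 0° in the transition structure and about 5° in the form it reaches. OrbMol v2 mimics ωB97M-V with def2-TZVPD. We write the energy on the board last. Barriers count from the first minimum, in gas-phase electronic energy. We write down a barrier of 12.5 kcal/mol. The path was followed from a single starting conformer. On the barrier the forecaster named 15.0 kcal/mol, which is 2.5 kcal/mol too high. The end lies at -0.4 kcal/mol against the start, which counts as level. Only one of the two ways over the top was computed.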